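I start at the reactant end, with two separate molecules and no new bond between them. The reaction as drawn is `COC/[CH:5]=[S+:4]/[O-:8].CC(C)(C)[C:9]#[CH:1]>>COC[C@@H:5]1[S:4][O:8][C:9](C(C)(C)C)=[CH:1]1`. As drawn, from left to right, this step is a 1,3-dipolar cycloaddition of a sulfine (a thiocarbonyl oxide) to an alkyne.

Take the sulfine, `COC/[CH:5]=[S+:4]/[O-:8]`. C5 carries one hydrogen and the methoxymethyl group. C5 is double-bonded to S4. S4 carries the formal positive charge and O8 the formal negative charge. Now the alkyne, `CC(C)(C)[C:9]#[CH:1]`. C1 is the terminal carbon and carries one hydrogen. C9 carries the tert-butyl group. C1 and C9 share a triple bond.

Next the product, `COC[C@@H:5]1[S:4][O:8][C:9](C(C)(C)C)=[CH:1]1`. I walk its ring atom by atom: C5, S4, O8, C9, C1, and back to C5. That makes five ring atoms. It carries no formal charges.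

I commit to the bookkeeping. Two bonds form: C5-C1 and O8-C9. C5-S4 drops to a single bond. C1-C9 is drawn triple on the left and double on the right. S4 and O8 stay joined. Every atom on the left stands on the right, so nothing leaves.

Two conventions come in here, and I fix them now. Unless something else is named, an energy here is an electronic energy at B3LYP-D3(BJ)/def2-SVP in the gas phase, and a barrier is counted from the complex of the two partners. By bond order is meant the Wiberg bond order in the IAO basis.

Now I walk the path. The atoms to watch are C5, C1, O8 and C9. 25% into the stretch of the path in which the bonds change, the electronic energy at B3LYP-D3(BJ)/def2-SVP in the gas phase stands at 16.9 kcal/mol above the complex of the two partners; C5-C1 is 2.21 Å long (bond order 0.27), O8-C9 is 2.47 Å long (0.15).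

Where does the transition state lie? The transition state comes at 33% of the stretch of the path in which the bonds change. How far have the bond changes come there? Judged by how far the bond changes have come at the transition state, 30% on average (under 40% early, over 60% late), the transition state is early; the per cent of the stretch says where it lies on the way, which is another measure. How high is that saddle point? The climb there is a barrier in electronic energy above the complex of the two partners at B3LYP-D3(BJ)/def2-SVP in the gas phase that comes to 17.8 kcal/mol. Beside that I set a barrier in electronic energy above the complex of the two partners at ωB97M-V/def2-TZVP//B3LYP-D3(BJ)/def2-SVP in the gas phase that comes to 25.8 kcal/mol.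

I turn to the two new bonds. Do they change together or one after the other? Along the path O8-C9 lags behind C5-C1. At what point of the stretch does each reach the midpoint of its change? C5-C1 reaches half of its change at 38% of the stretch of the path in which the bonds change, and O8-C9 reaches half of its change at 59% of that stretch. The path runs in one stage.

Back to the same four atoms, C5, C1, O8 and C9, at the next point. 50% into the stretch of the path in which the bonds change, the electronic energy at B3LYP-D3(BJ)/def2-SVP in the gas phase stands at 10.9 kcal/mol above the complex of the two partners; C5-C1 is 1.81 Å long (bond order 0.74), O8-C9 is 2.24 Å long (0.42). The point at 50% of that stretch is not the path's end: its energy stands 69.4 kcal/mol above the minimum at the product end of the path. I end on a -58.5 kcal/mol reaction energy in electronic energy between the minima at the two ends of the path at B3LYP-D3(BJ)/def2-SVP in the gas phase. Oxidised sulfur needs a larger basis than def2-SVP. This step's reaction energy is better taken from ωB97M-V/def2-TZVP, which on the same geometries gives -48.8 kcal/mol.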